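`c12ccccc2OC[C@H](CN[CH2:8][CH:3]2[CH2:5][CH2:4][N:9]([CH2:1][CH2:2]2)[c:7]2[n:6]cccn2)O1`

I start with what sits beside the moving part. A pyrimidine ring hangs on N9 through C7. A side chain leaves C3 through C8, runs on through a secondary amine and ends at a benzodioxane. I draw it all out: `c12ccccc2OC[C@H](CN[CH2:8][CH:3]2[CH2:5][CH2:4][N:9]([CH2:1][CH2:2]2)[c:7]2[n:6]cccn2)O1`. The labels C4-C5-C3-C2-C1-N9 walk round the ring, and N9 bonds back to C4. I name the event first. The step is a piperidine ring moving out of its chair. I check where my numbers come from. The neural network potential OrbMol v2 gave the energies and coordinates. Now I fix the start. The chair is the one in which C8 on C3 is axial. The path starts from this chair, which need not be the lower one.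

The forecaster began at N9, which it took for no ordinary pyramidal amine, as the lone pair was delocalised into the pyrimidine at C7 and the ring was already somewhat flattened at that end. It reasoned that this removed some torsional cost at the bonds to N9 and made leaving the chair a little easier than in plain cyclohexane. It then judged that the start was not the best chair, with the axial C8 in gauche contact with axial hydrogens on the ring. It thought much of that strain would be released on twisting, as C8 moved to an isoclinal or pseudo-equatorial position, and that both the barrier and the end energy would fall relative to the parent ring. It supposed the pyrimidine would stay coplanar with N9 as far as it could, keeping its conjugation in a twist form with some loss. It let the long benzodioxane chain simply follow along, contributing little if it kept its conformation.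

Now I turn to the calculation, and I follow the ring first. A chair stands at the start and a boat-like form at the end. The ring's puckering amplitude moves from 0.54 Å through 0.61 Å in the transition state to 0.73 Å. I look at the pyrimidine next. At the transition state the twist about C7-N9 (zero when flat) comes to about 0°. Then I set my energy scale. Gas-phase electronic energy is meant, measured from the first minimum, if nothing else is said. I read off a 5.7 kcal/mol barrier in electronic energy. The path began from a single starting conformer. I hold the forecast against it. The guess for the barrier in electronic energy, 9.5 kcal/mol, proved 3.8 kcal/mol too high. I move on to the end of the path. The step ends 3.1 kcal/mol above its start in electronic energy. On end minus start in electronic energy the forecaster named 3.5 kcal/mol, which is 0.4 kcal/mol too high. The potential was trained to match ωB97M-V with def2-TZVPD. I also want the thermal picture, and I find a free energy barrier of 6.2 kcal/mol at 298 K (Grimme's treatment of low modes). In free energy at 298 K the end lies at 3.5 kcal/mol against the start. From the boat-like form I read a barrier of 2.6 kcal/mol in electronic energy for the way back. I mark the edge of my map. Other ways out of this chair, and the other chair, were not computed.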